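`C[O:4][C:8](=O)[N:1]=[C:9](C)C`

The bonds you have to deal with here, C9-O4 to make and O4-C8 to break, stand in this one line: `C[O:4][C:8](=O)[N:1]=[C:9](C)C>>C[O:4][C:9](C)(C)[N:1]=[C:8]=O`. By its class are meant the steps of two public data sets, computed anew, that share its pattern of bonds formed, broken and changed in order between the same elements.

Take the reactant apart with me. What is it? Read it from the left: a methyl group on O4, and O4 on the carbonyl carbon C8. C8 has three neighbours: O4, its carbonyl oxygen and N1. N1 is joined by a double bond to C9, so you are looking at an imine whose nitrogen bears the methoxycarbonyl group. What sits on C9? Two methyl groups, and beyond them only N1. No hydrogen stands on any of the four reacting atoms, and no atom on either side of the line carries a formal charge.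

What does the step do to this skeleton? There is one reactant and one product, so the whole change lies inside a single molecule. O4 leaves C8 and takes its methyl group across to C9. O4-C8 breaks and C9-O4 forms. C9-N1 drops to a single bond, and N1-C8 rises to a double bond. Which atoms take part? O4, C8, N1 and C9, and at the saddle point these reacting atoms form a ring of four atoms.

And what is new in the product? It is an isocyanate: C9 now bears the methoxy group, N1 and its two methyl groups on four single bonds, while C8 bears two double bonds, one to N1 and one to its oxygen.

On geometries from B3LYP-D3(BJ)/def2-SVP throughout: electronic energies in the gas phase, with barriers from the minimum at the reactant end of the path. 42.8 kcal/mol at B3LYP/def2-SVP, 41.7 kcal/mol at B3LYP-D3(BJ)/def2-SVP: this step's barrier moves by -1.1 kcal/mol between the two. Eight of ten of the 72 steps of its class computed alike show a move between -1.3 kcal/mol and -0.2 kcal/mol, with a median of -0.7 kcal/mol: this step lies inside that span. In eight of ten or more of these steps the class's median, added to the barrier at B3LYP/def2-SVP, gave the barrier at B3LYP-D3(BJ)/def2-SVP to within 0.6 kcal/mol: on a next step of the class computed alike allow for that much. For this step too the sum came within the allowance: 42.1 kcal/mol, 0.4 kcal/mol from its barrier at B3LYP-D3(BJ)/def2-SVP; taken as it is, the barrier at B3LYP/def2-SVP misses that at B3LYP-D3(BJ)/def2-SVP by 1.1 kcal/mol; this step is itself among the 72 steps counted.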